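What sits on and next to the reacting atoms of `C1COC([C@H:4]([O:9][CH:5]=[CH2:3])[CH:7]=[CH2:8])O1>>C1COC(/[CH:4]=[CH:7]/[CH2:8][CH2:3][CH:5]=[O:9])O1`? C4 is the stereocentre. It carries one hydrogen, O9, a vinyl group made of C7 and C8, and the acetal carbon of a dioxolane ring. O9 links C4 to another vinyl group, made of C5 and C3, in which C5 bears one hydrogen and C3 is a methylene end. The acetal ring has five members, two oxygens and three carbons, and it is drawn the same on both sides of the arrow.

Which atoms can meet? Read along the chain, the reactant is an allyl vinyl ether: C3, C5, O9, C4, C7, C8. Its two ends, C3 and C8, are both methylene carbons, with four atoms lying between them. C3-C5 and C7-C8 are drawn as double bonds, and the three bonds between them are drawn single.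

What has to change to reach `[O:9]=[CH:5][CH2:3][CH2:8]/[CH:7]=[CH:4]/C1OCCO1`? That structure has an aldehyde at one end of its chain, and C8 and C3 now stand side by side as two methylene groups. C3-C8 forms and O9-C4 breaks, which trades one carbon-oxygen single bond for one carbon-carbon single bond. C5-O9 rises to a double bond and C3-C5 drops to a single bond, which makes C5 the aldehyde carbon and O9 its oxygen.

What becomes of the stereocentre? C4-C7 rises to a double bond and C7-C8 drops to a single bond. C4 keeps its hydrogen and its acetal neighbour, and it now stands in a trans double bond with C7. The stereocentre is gone from the product.

What shape do the reacting atoms take on the way? At the transition state, C3, C5, O9, C4, C7 and C8 form a ring of six atoms, and that ring is a boat.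

No structure was relaxed in a solvent: each number there rests on single points at the gas-phase geometries and is set against the gas phase; energies are electronic, at B3LYP-D3(BJ)/def2-SVP, the barrier counted from the minimum at the reactant end of the path; 0.5 kcal/mol or less counts as about the same.

The calculation gives a barrier of 29.3 kcal/mol in the gas phase.

For acetonitrile, the conductor-like model lowers the barrier by 0.6 kcal/mol; SMD lowers it by 0.7 kcal/mol.

For toluene, the conductor-like model lowers the barrier by 0.3 kcal/mol; SMD lowers it by 0.7 kcal/mol: the first counts as about the same as in the gas phase.

Acetonitrile and toluene leave the barrier about where the other does, 0.3 kcal/mol apart, both in the conductor-like model.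

Charges are IAO charges.

The labelled atoms are the two methylene ends C3 and C8, the vinyl carbons C5 and C7, the stereocentre C4 and the ether oxygen O9: C3-C8 forms, O9-C4 breaks, C5-O9 and C4-C7 rise to double bonds, and C3-C5 and C7-C8 drop to single bonds.

The labelled atoms bear about as much charge, whatever its sign, at the transition state as at the reactant end of the path.

In every 100 steps computed alike whose labelled atoms bear about as much charge, signs aside, at the transition state, acetonitrile in the conductor-like model lowers the barrier in 51, raises it in 16 and leaves it about the same in 33: this step belongs to the 51 with the lower barrier; in SMD acetonitrile lowers this step's barrier.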